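Here is the question for you today: when this small ring gives up its nitrogen, how far have its two carbon-nitrogen bonds gone by the transition state?

Look at the drawing: `CCC[C@@:3]1([N:7](C)C)[N:2]=[N:5]1>>CCC[C:3][N:7](C)C.[N:2]#[N:5]`.

The step drawn here, read from left to right, is a loss of dinitrogen from a diazirine to a carbene.

What can you read off the structures? The reactant holds a three-membered ring of one carbon and two nitrogens, with a double bond between the nitrogens. C3 carries a propyl chain and N7, and N7 carries two methyl groups. Which bonds must go? C3-N2 breaks and C3-N5 breaks. The two nitrogens leave as a molecule with a triple bond, and C3 keeps the chain and N7 as its neighbours.

So you have open questions. Do the two ring bonds stretch by equal amounts? Does N7 take part? How high is the climb?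

Take the ring at rest: the optimised structure has C3-N2 measuring 1.49 Å at the reactant end of the path and C3-N5 measuring 1.47 Å. Now move along the path. The saddle point has 1.97 Å for C3-N2 and 1.67 Å for C3-N5 at the transition state. What does the motion across it look like? The calculation finds a single imaginary frequency of 550i cm-1, and in that mode, C3-N2 makes up 62% of the stretching of the two breaking bonds in the imaginary mode.

You want a gauge of progress as well, and here charges are IAO charges and bond orders are Wiberg bond orders in the IAO basis, at B3LYP-D3(BJ)/def2-SVP. The two ring bonds stand at C3-N2 with a bond order of 0.53 at the transition state and C3-N5 with a bond order of 0.74. What does that mean for each bond? C3-N2 has made 42% of its change in bond order, and C3-N5 has made 21% of its change in bond order. At the transition state, C3-N2 is further along than C3-N5. For the pair, the computed path has a synchronicity of 0.68 at the transition state.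

And N7, the neighbour of the ring carbon? Its link to that carbon appears as C3-N7 with a bond order of 1.34 at the transition state.

Where does the saddle point lie between the two ends? The two breaking bonds have made 32% of their change in bond order on average, and this is an early transition state. How many stages are there? The path has a single stage.

Now, how high is the climb? The level is B3LYP-D3(BJ)/def2-TZVP//B3LYP-D3(BJ)/def2-SVP in the gas phase and the energies are given in electronic energy, unless something else is named; a barrier is counted from the minimum at the reactant end of the path. The climb comes out as a 13.6 kcal/mol barrier in electronic energy above the minimum at the reactant end of the path at B3LYP-D3(BJ)/def2-TZVP//B3LYP-D3(BJ)/def2-SVP in the gas phase. And where does the step end? It closes with a -24.2 kcal/mol reaction energy in electronic energy between the minima at the two ends of the path at B3LYP-D3(BJ)/def2-TZVP//B3LYP-D3(BJ)/def2-SVP in the gas phase.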